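Let us put the step on the board and read it before we say anything else: `CC(C)/[CH:7]=[S+:6]/[O-:8].COCC[C:9]#[CH:2]>>COCC[C:9]1=[CH:2][C@@H:7](C(C)C)[S:6][O:8]1`.

On the left partner, C7 carries an isopropyl group and one hydrogen, and it is drawn with a double bond to S6. S6 bears the formal positive charge and O8, joined to it, bears the formal negative charge. On the alkyne, C2 is the terminal carbon with its hydrogen, while C9 carries a two-carbon chain that ends in a methoxy group. Now we compare the two sides. C7-C2 is a new bond, and O8-C9 is a new bond, so two bonds form and a five-membered ring closes, with C9, C2, C7, S6 and O8 as its members. C7-S6 drops to a single bond. C2-C9 is drawn triple on the left and double on the right.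

As drawn, from left to right, this step is a 1,3-dipolar cycloaddition of a sulfine (a thiocarbonyl oxide) to an alkyne. This sulfine has two forms, and this step starts from the one with the larger group on carbon across from the oxygen; its barrier and reaction energy count from that form alone.

We have one set of geometries to work with. The saddle point and the minima on both sides are optimised at B3LYP-D3(BJ)/def2-SVP in the gas phase, and every other level on our board is a single point on those geometries. At the saddle point, the reacting atoms form a ring of five atoms. How high does this saddle point stand at the geometry's own level? How far does that number differ at each of the other levels? We fix the convention now: unless something else is named, an energy here is an electronic energy at B3LYP-D3(BJ)/def2-SVP in the gas phase and a barrier is counted from the separated molecules.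

We take the levels one functional after another, and we start with a change of basis set. Set against B3LYP-D3(BJ)/def2-SVP, B3LYP-D3(BJ)/6-31G(d)//B3LYP-D3(BJ)/def2-SVP moves the barrier, counted from the separated molecules, by 0.4 kcal/mol: the two values count as about the same; both barriers are in electronic energy in the gas phase. Now we change the functional and the basis set in one move. Set against B3LYP-D3(BJ)/def2-SVP, PBE0-D3(BJ)/def2-TZVP//B3LYP-D3(BJ)/def2-SVP raises the barrier, counted from the separated molecules, by 7.0 kcal/mol; both barriers are in electronic energy in the gas phase. One more functional remains on the board. Set against B3LYP-D3(BJ)/def2-SVP, ωB97M-V/def2-TZVP//B3LYP-D3(BJ)/def2-SVP raises the barrier, counted from the separated molecules, by 10.9 kcal/mol; both barriers are in electronic energy in the gas phase.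

Now for the barriers themselves, in the same order. We start from a barrier that comes to 11.4 kcal/mol above the separated molecules, in electronic energy at B3LYP-D3(BJ)/def2-SVP in the gas phase. Next to it we write a barrier that comes to 11.0 kcal/mol above the separated molecules, in electronic energy at B3LYP-D3(BJ)/6-31G(d)//B3LYP-D3(BJ)/def2-SVP in the gas phase. Then comes a barrier that comes to 18.4 kcal/mol above the separated molecules, in electronic energy at PBE0-D3(BJ)/def2-TZVP//B3LYP-D3(BJ)/def2-SVP in the gas phase. The final entry in this column is a barrier that comes to 22.3 kcal/mol above the separated molecules, in electronic energy at ωB97M-V/def2-TZVP//B3LYP-D3(BJ)/def2-SVP in the gas phase.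

What about the two ends of the step, the open-chain partners on one side and the ring on the other? At the geometry's own level, the calculation puts down a reaction energy of -68.4 kcal/mol between the separate, relaxed molecules of the two sides, in electronic energy at B3LYP-D3(BJ)/def2-SVP in the gas phase. Beside it stands a reaction energy of -66.4 kcal/mol between the separate, relaxed molecules of the two sides, in electronic energy at B3LYP-D3(BJ)/6-31G(d)//B3LYP-D3(BJ)/def2-SVP in the gas phase. Then we add a reaction energy of -56.1 kcal/mol between the separate, relaxed molecules of the two sides, in electronic energy at PBE0-D3(BJ)/def2-TZVP//B3LYP-D3(BJ)/def2-SVP in the gas phase. We close the column with a reaction energy of -54.3 kcal/mol between the separate, relaxed molecules of the two sides, in electronic energy at ωB97M-V/def2-TZVP//B3LYP-D3(BJ)/def2-SVP in the gas phase.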